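`Clc1cccc(C(c2cccc(Cl)c2)[S@H+:1][SiH2-:9])c1>>Clc1cccc(C(c2cccc(Cl)c2)[S:1][SiH3:9])c1`

`CCC(CC)[S@@H+:1][SiH2-:9]>>CCC(CC)[S:1][SiH3:9]`

One class holds both reactions shown: taken from left to right as drawn, either one is a shift of a hydrogen from sulfur to silicon in the Lewis adduct of a silylene with a single thiol molecule, the second half of the insertion into the S-H bond, computed in the gas phase.

Both reactions share one working core: a sulfur, S1, bonded to a silicon, Si9, with a hydrogen, the former H1, on the sulfur and a single carbon linking the sulfur to the rest of the molecule. That core is drawn the same way in the 3-chlorophenyl member and in the ethyl member, so one description covers both. On the left-hand side of each reaction, S1 has three bonds, to Si9, to H1 and to that carbon, and it carries a formal positive charge. Si9 carries a formal negative charge and has two hydrogens besides. On the right-hand side, both charges are gone. S1 now has two bonds, to Si9 and to the carbon, and Si9 has three hydrogens, the former H1 among them. The Si9-H1 bond is new on the right-hand side, and the S1-H1 bond is gone. The group that changes hangs on the carbon bonded to S1. In the 3-chlorophenyl member, that carbon bears one hydrogen and two 3-chlorophenyl rings, each with its chlorine separated by one ring carbon from the ring carbon attached to the chain. In the ethyl member, the same carbon bears one hydrogen and two ethyl groups. On both sides of each reaction, these groups start two bonds from S1 and three bonds from Si9.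

The four numbers rest on the structures optimised at B3LYP-D3(BJ)/def2-SVP; the four reaction energies are electronic energies, computed for the gas phase; for both members the reaction energy is taken between the reactant and the product, each at its lowest located minimum, right-hand side less left-hand side; lower means more negative or less positive, and a lower member is named only where the two differ by more than 1.0 kcal/mol.

The 3-chlorophenyl member's reaction energy at B3LYP/def2-SVP amounts to -42.6 kcal/mol, the ethyl member's to -43.8 kcal/mol; the difference comes to 1.2 kcal/mol, and the lower value belongs to the ethyl member.

At B3LYP-D3(BJ)/def2-SVP the 3-chlorophenyl member shows a reaction energy of -44.6 kcal/mol, the ethyl member one of -42.8 kcal/mol; the 3-chlorophenyl member's reaction energy is the lower of the two, by 1.8 kcal/mol.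

The difference, the ethyl member's reaction energy less the 3-chlorophenyl member's, is what a formal exchange would cost or give: the ethyl member's reaction forwards together with the 3-chlorophenyl member's backwards.

The 3-chlorophenyl member's reaction energy shifts by -2.0 kcal/mol between B3LYP/def2-SVP and B3LYP-D3(BJ)/def2-SVP; the ethyl member's shifts by +1.0 kcal/mol; the difference between the two changes by 3.0 kcal/mol, from -1.2 kcal/mol to +1.8 kcal/mol.

Within the class (123 counted pairs from 117 reactions), by size, reaction energies shift by 0.8 kcal/mol in the median and differences change by 1.1 kcal/mol; eight in ten differences change by no more than 2.2 kcal/mol; 53 pairs can be ranked at B3LYP/def2-SVP, and at B3LYP-D3(BJ)/def2-SVP the ranking is unchanged in 26, reversed in 5 and lost, as too close, in 22; the pairs counted for the class include this pair.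

For a pair of the class that was not counted, the difference at B3LYP/def2-SVP is kept as the estimate at B3LYP-D3(BJ)/def2-SVP, with 2.2 kcal/mol either way covering eight cases out of ten; the lower member stays the lower in 26 of 53 pairs that can be ranked; single reaction energies are shifted no more than differences in this class: 0.8 kcal/mol against 1.1 kcal/mol in the median; what is measured is the change of level, not the error of either level.

Held against that rule, this pair's difference changes by 3.0 kcal/mol, outside the rule's 2.2 kcal/mol; at B3LYP/def2-SVP the lower reaction energy belongs to the ethyl member, at B3LYP-D3(BJ)/def2-SVP to the 3-chlorophenyl member.

How often such an estimate holds was counted on some computed cases of the class; for further cases it may hold less often.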